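Which groups sit at the reacting atoms of `C[N+:5](=[CH2:9])[N-:2]C(=O)c1ccccc1.C[C:1]#[CH:8]>>C[N:5]1[CH2:9][C:1](C)=[CH:8][N:2]1C(=O)c1ccccc1`? N5 carries the positive formal charge, bears a methyl group and is double-bonded to the methylene carbon C9. N2, bonded to N5, carries the negative formal charge and bears a benzoyl group through its carbonyl carbon. In the alkyne, C1 bears a methyl group, and C8 is the terminal carbon with its one hydrogen.

As drawn, from left to right, this step is a 1,3-dipolar cycloaddition of an azomethine imine to an alkyne.

Which atoms of the two molecules become joined? The methylene carbon C9 meets the methyl-bearing alkyne carbon C1, and the new bond C9-C1 forms. The anionic nitrogen N2 meets the terminal carbon C8, and the new bond N2-C8 forms. Two bonds form in this one step as drawn.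

What becomes of the multiple bonds? C9-N5 drops to a single bond. C1-C8, a triple bond in the alkyne, is a double bond in the product.

What is new in the product? A five-membered ring is new, and it holds two adjacent nitrogens. Its carbon-carbon double bond carries a methyl group at one end and a hydrogen at the other. The benzoyl group now stands on a neutral nitrogen, and the ring's other nitrogen is neutral too.

Gas phase, electronic energies, barriers from the separated molecules; the geometries come from B3LYP-D3(BJ)/def2-SVP. This step's barrier is 15.2 kcal/mol at M06-2X/def2-TZVP and 14.6 kcal/mol at ωB97M-V/def2-TZVP: it moves by -0.6 kcal/mol. Over 54 steps of the class, computed alike, that change has a median of -0.8 kcal/mol; its middle eight tenths run from -1.3 kcal/mol to -0.4 kcal/mol: this step lies inside that span. For a next step of this class computed alike, add the class's median to its barrier at M06-2X/def2-TZVP and allow 0.5 kcal/mol either way for the barrier at ωB97M-V/def2-TZVP: in the class itself that held for eight of ten or more of the steps. This step's own barriers, 15.2 kcal/mol at M06-2X/def2-TZVP and 14.6 kcal/mol at ωB97M-V/def2-TZVP, differ by 0.6 kcal/mol; adding the median gives 14.4 kcal/mol and leaves 0.2 kcal/mol: within the allowance. None of the 54 steps counted is this step.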